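`[cH:6]1[cH:1][cH:7][n:9][n:10][cH:2]1.c1ccc(C[CH:5]=[CH2:11])cc1>>c1ccc(C[C@@H:5]2[C@H:2]3[CH:6]=[CH:1][C@H:7]([N:9]=[N:10]3)[CH2:11]2)cc1`

`[cH:6]1[cH:1][cH:7][n:9][n:10][cH:2]1.CC(=O)O[CH:5]=[CH2:11]>>CC(=O)O[C@H:5]1[C@@H:2]2[CH:6]=[CH:1][C@@H:7]([N:9]=[N:10]2)[CH2:11]1`

As drawn, from left to right, either reaction is a Diels-Alder reaction of an azine with an alkene or allene.

What stays the same in the two reactions is the azine and the way it is joined to the alkene. In the benzyl member and the acetoxy member alike, the azine is pyridazine, a six-membered ring with two adjacent nitrogen atoms. Its labelled atoms run C6, C1, C7, N9, N10, C2 around the ring, which places C7 and C2 opposite each other, each bonded to one nitrogen. The partner in each member is a monosubstituted alkene with the double bond C11-C5, where C11 is the unsubstituted methylene end. Two bonds form, C7-C11 and C2-C5, and no bond breaks as drawn. C11-C5 drops to a single bond. Within the former azine ring, N9-N10 rises to a double bond and C6-C1 rises to a double bond; C7-N9, N10-C2, C1-C7 and C6-C2 each drop to a single bond.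

One group differs, and it stands on C5. In the benzyl member this is a methylene carbon carrying a phenyl ring; in the acetoxy member it is the oxygen of an acetate ester, whose carbonyl carbon carries a methyl group. C5 is an end of the new bond C2-C5, so the group stands directly on a reacting atom. Each product is a bicycle in which C2 and C7 are the bridgeheads, linked by three bridges of two atoms each: C6 and C1, N9 and N10, and C5 and C11.

A barrier means, for both members, the height above the separated molecules; every barrier below is an electronic energy at B3LYP-D3(BJ)/def2-SVP; no lower barrier is named where the two lie within 1.0 kcal/mol; the geometries come from the gas phase for both media.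

The benzyl member comes to a barrier of 21.0 kcal/mol in the gas phase, the acetoxy member to one of 23.5 kcal/mol; the gap is 2.5 kcal/mol, and the lower barrier is the benzyl member's.

In a conductor-like polarizable continuum model of acetonitrile, the benzyl member has a barrier of 23.4 kcal/mol and the acetoxy member one of 25.5 kcal/mol; between the two lies a gap of 2.1 kcal/mol, the benzyl member being the lower.

The change from the gas phase to the conductor-like model of acetonitrile moves the benzyl member's barrier by +2.4 kcal/mol and the acetoxy member's by +2.0 kcal/mol; taken as the acetoxy member's barrier less the benzyl member's, the gap is +2.5 kcal/mol in the gas phase and +2.1 kcal/mol in the conductor-like model of acetonitrile, a move of 0.4 kcal/mol.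

With 406 pairs of 314 reactions of this class counted, a gap moves by 0.7 kcal/mol in the median where a barrier moves by 1.1 kcal/mol (sizes alone), and by 1.4 kcal/mol or less in eight pairs of ten; counted over the 254 pairs whose gap is called in the gas phase: the same order in the conductor-like model of acetonitrile in 192, the other order in 5, too close to call in 57; this pair is among those counted.

Turning to a further pair of the class, the gap in the conductor-like model of acetonitrile is estimated as the gap in the gas phase, plus or minus 1.4 kcal/mol in eight cases of ten; against a gap's 0.7 kcal/mol, a barrier's own median move is 1.1 kcal/mol: more, but not twice as much; what is counted is what the change of medium does to a pair's gap, not the error of the continuum model.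

Here the gap moves by 0.4 kcal/mol, which is within the allowance of 1.4 kcal/mol; the order of the two holds, with the benzyl member the lower in the gas phase as in the conductor-like model of acetonitrile.

How often such an estimate holds was counted on some computed cases of the class; for further cases it may hold less often.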